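`[c:1]1([C:9]#N)[c:2]([cH:6]c(cc1)-c1c2ncn(c2nnc1)CC)-[c:3]1[c:10]([O:4]C)cc(c[cH:7]1)S(=O)(=O)CC`

We begin with three ring systems on the board: a benzene ring with a cyano group on C1, a second benzene ring with a methoxy group on C10 and an ethylsulfonyl group further round, and a fused heteroaryl bearing an ethyl group, hung on the first benzene ring. The two benzene rings are joined by the single bond C2-C3. We draw it here: `[c:1]1([C:9]#N)[c:2]([cH:6]c(cc1)-c1c2ncn(c2nnc1)CC)-[c:3]1[c:10]([O:4]C)cc(c[cH:7]1)S(=O)(=O)CC` The moving part is C2-C3, and we follow one ring turning against the other about it. The step is the passage of two linked aromatic rings through a common plane. We use one tool throughout. The origin of both geometries and energies is OrbMol v2, a neural network potential. Of the four atoms beside the axis, C1 bears a cyano group, C6 bears a hydrogen, C10 bears a methoxy group and C7 bears a hydrogen. Going through the plane brings C1 past C7 and C6 past C10. A second flat form, C1 beside C10, was left out.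

The forecaster saw only the drawing and the motion. The forecaster reasoned that the cyano carbon C9 pressed against H7 while H6 pressed against O4, and that the cyano and methoxy groups never met, which made this the easier of the two flat routes, though it still carried two group-against-hydrogen contacts at once. Both groups looked slim at the contact, the linear cyano group presenting a single carbon and the methoxy group an oxygen whose methyl could point away. H6 against O4 even seemed mildly attractive, as H6 sat on a ring made electron-poor by the cyano group and the heteroaryl. The forecaster pictured the transition state easing its strain by opening the angles at C2 and C3, stretching the central bond and bending the ring bonds out of plane, with regained conjugation as a small further offset. On those grounds the forecaster put the barrier well below that of a biaryl with methyl groups in those places, and judged the sulfonyl and the fused heteroaryl too remote to change much. The minimum was pictured as clearly twisted.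

Now we turn to the calculation. The measure is gas-phase electronic energy, from the starting minimum. The step costs a 10.6 kcal/mol barrier. The barrier belongs to one initial conformer. The guess for the barrier, 8.0 kcal/mol, came out 2.6 kcal/mol too low. Counted from the start, the final form is 1.2 kcal/mol higher. The board then carries 9.4 kcal/mol for the reverse step. The potential was trained to match ωB97M-V with def2-TZVPD. We move on to the geometry. In the form it leaves the twist of one ring against the other is about 60°, at the transition state 1°, in the form it reaches about 55°. On the twist at the start the forecaster named 55°, which is about 5° too narrow. The torsion C1-C2-C3-C10 measures 180° at the saddle point. At the transition state, where C1 meets C7, C9···H7 is down to 2.07 Å. Where C6 passes C10, the nearest approach is H6···O4 at 1.92 Å. At the transition state C2-C3 reads 1.51 Å; it is 1.49 Å in the form it leaves and 1.49 Å in the form it reaches. The angle C2-C3-C7 reads 120° at the saddle point, against 121° in the form it leaves and 121° in the form it reaches.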